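Note to self, starting from the drawing: an aryl group, with a methoxy group meta to its point of attachment, hangs on a five-membered ring that holds one oxygen and one carbon-carbon double bond: `COc1cccc([C@H:6]2O[CH2:1][CH:3]=[CH:8]2)c1>>COc1cccc(-[c:6]2o[cH:1][cH:3][cH:8]2)c1.[H][H]`.

As drawn, from left to right, this step is a loss of dihydrogen from a five-membered ring (a 1,4-elimination across the ring).

The reactant, `COc1cccc([C@@H:6]2[CH:8]=[CH:3][CH2:1]O2)c1`, is a dihydrofuran. C6 is the ring carbon that carries the aryl group. It also bears the ring oxygen, C8 and one hydrogen, H6, and as drawn it is a stereocentre. On the other side of the ring oxygen stands C1, a methylene carbon with two hydrogens, one of them H1. C3 and C8 are the two alkene carbons between C1 and C6, each with one hydrogen. The two carbons that give up a hydrogen, C6 and C1, are both bonded to the ring oxygen, and each has an alkene carbon as its neighbour: C8 for C6, C3 for C1.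

Two bonds break, H6-C6 and C1-H1, and one forms, H6-H1. Inside the ring, C6-C8 rises to a double bond, C3-C1 rises to a double bond, and C8-C3 drops to a single bond. Both carbon-oxygen bonds of the ring stay in place as drawn, and no bond of the aryl ring or of the methoxy group changes.

The new ring in `COc1cccc(-[c:6]2[cH:8][cH:3][cH:1]o2)c1` is a furan, with the aryl group on C6, which is no longer a stereocentre, and one remaining hydrogen on C1. H6 and H1 end up in `[H][H]`.

Both barriers count from the reactant at its lowest located minimum, at B3LYP-D3(BJ)/def2-SVP in the gas phase, with geometries and harmonic frequencies of that level; in this class one molecule passes through the saddle point.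

The energy that vibrations keep at absolute zero, the zero-point energy, differs between starting point and saddle point: that difference is added.

A correction of -4.7 kcal/mol leads from 48.7 kcal/mol in electronic energy to 44.0 kcal/mol with zero-point energy.

Over 159 counted reactions of the class: a median of -4.6 kcal/mol, -5.1 kcal/mol to -4.5 kcal/mol for four in five.

Among these reactions a correction of -4.6 kcal/mol brought the electronic barrier to the one with zero-point energy, within a margin of 0.5 kcal/mol, in at least four cases in five.

For this reaction the median correction gives 44.1 kcal/mol, the computed barrier 44.0 kcal/mol: a gap of 0.1 kcal/mol, inside the margin.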